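`[OH+]=C([C:2](F)=[CH2:7])[C:5](C(F)(F)F)=[CH2:3]`

Which bonds among C2, C3, C5 and C7 are made and broken in `[OH+]=C([C:2](F)=[CH2:7])[C:5](C(F)(F)F)=[CH2:3]>>OC1=[C:5](C(F)(F)F)[CH2:3][CH2:7][C+:2]1F`, and what barrier does this step carry? As drawn, from left to right, this step is a Nazarov cyclisation.

C7-C3 is the one bond that has to be made, and it joins the two methylene ends of the cation. C7-C2 drops to a single bond. C5-C3 drops to a single bond. No bond breaks in this step.

The reactant `[CH2:7]=[C:2](F)C(=[OH+])[C:5](=[CH2:3])C(F)(F)F` is a protonated ketone: its oxygen carries one hydrogen and the formal positive charge, and it is double-bonded to a central carbon that has no label. That central carbon holds two alkenyl arms. On one arm, C2 bears a fluorine atom and is double-bonded to the methylene carbon C7. On the other arm, C5 bears a trifluoromethyl group and is double-bonded to the methylene carbon C3. C2 and C5 are each bonded directly to the central carbon. C3 and C7 bear two hydrogens each and no substituent, and they are the two atoms that meet.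

The product `OC1=[C:5](C(F)(F)F)[CH2:3][CH2:7][C+:2]1F` holds a new five-membered carbon ring, closed by C7-C3, and the ring contains the central carbon, C5, C3, C7 and C2. The formal positive charge now stands on C2, beside its fluorine atom. The central carbon now bears a neutral hydroxyl group through a carbon-oxygen single bond, and it is double-bonded to C5, which still bears the trifluoromethyl group.

The geometries come from B3LYP-D3(BJ)/def2-SVP; the barriers, electronic energies in the gas phase, count from the reactant at its lowest located minimum. This step's barrier reads 19.3 kcal/mol at M06-2X/def2-TZVP and 18.2 kcal/mol at ωB97M-V/def2-TZVP, a move by -1.1 kcal/mol. Of its class 133 steps are computed alike: for them that move has a median of -0.7 kcal/mol, and eight of ten lie between -1.4 kcal/mol and -0.2 kcal/mol: this step lies inside that span. The barrier at M06-2X/def2-TZVP with the class's median added came within 0.7 kcal/mol of the barrier at ωB97M-V/def2-TZVP in eight of ten or more of these steps: allow for as much on a next step of the class. On this step itself 19.3 kcal/mol with the median added gives 18.6 kcal/mol, 0.4 kcal/mol from the 18.2 kcal/mol at ωB97M-V/def2-TZVP: within that allowance; with nothing added the two barriers lie 1.1 kcal/mol apart; this step is itself among the 133 steps counted.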